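`Fc1cccc(-c2cn[c:1]([N:6]=[N+:7]=[N-:4])[n:9]c2)c1`

Look first at what hangs on the reacting carbon. The azide group stands on C1 through N6, and its end atom is N4. Right next to C1 in the pyrimidine ring stands the ring nitrogen N9, and the fluorophenyl group sits on the ring carbon opposite C1, away from all of this. As drawn, the step is `Fc1cccc(-c2cn[c:1]([N:6]=[N+:7]=[N-:4])[n:9]c2)c1>>Fc1cccc(-c2cn[c:1]3[n:6][n:7][n:4][n:9]3c2)c1`. N9-N4 is the one new bond. The drawn product carries a five-membered ring of C1, N6, N7, N4 and N9, fused to the pyrimidine, with no atom lost or gained anywhere.

The step drawn here, read from left to right, is an azide-tetrazole ring closure.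

Anyone quoting a barrier for this closure has two plain questions. How high is it, and how far does the number differ from one level to the next? The saddle point and the minima on both sides were optimised at B3LYP-D3(BJ)/def2-SVP, and every other level is a single point on those geometries. The level is B3LYP-D3(BJ)/def2-SVP in the gas phase and the energies are given in electronic energy, unless something else is named; a barrier is counted from the reactant at its lowest located minimum.

Take the shifts first, beginning with the dispersion term. At B3LYP-D3(BJ)/def2-SVP, in electronic energy, the D3(BJ) dispersion term moves the barrier, counted from the reactant at its lowest located minimum, by 0.6 kcal/mol, which counts as about the same. Next, keep the same method and change the basis set. Set against B3LYP-D3(BJ)/def2-SVP, B3LYP-D3(BJ)/def2-TZVP//B3LYP-D3(BJ)/def2-SVP moves the barrier, counted from the reactant at its lowest located minimum, by 0.2 kcal/mol, which counts as about the same, both in electronic energy in the gas phase. Now change the method and go back to the basis set of the geometry. Set against B3LYP-D3(BJ)/def2-SVP, ωB97X-D/def2-SVP//B3LYP-D3(BJ)/def2-SVP raises the barrier, counted from the reactant at its lowest located minimum, by 1.3 kcal/mol, both in electronic energy in the gas phase. Finally, keep that second method and change the basis set once more. Set against B3LYP-D3(BJ)/def2-SVP, ωB97X-D/6-311+G(d,p)//B3LYP-D3(BJ)/def2-SVP moves the barrier, counted from the reactant at its lowest located minimum, by 0.3 kcal/mol, which counts as about the same, both in electronic energy in the gas phase.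

Now the barriers themselves, in the same order. The climb from the azide starts with a 25.0 kcal/mol barrier in electronic energy above the reactant at its lowest located minimum at B3LYP-D3(BJ)/def2-SVP in the gas phase. The level with the dispersion term taken away has a 25.6 kcal/mol barrier in electronic energy above the reactant at its lowest located minimum at B3LYP/def2-SVP//B3LYP-D3(BJ)/def2-SVP in the gas phase. The change of basis set brings a 24.8 kcal/mol barrier in electronic energy above the reactant at its lowest located minimum at B3LYP-D3(BJ)/def2-TZVP//B3LYP-D3(BJ)/def2-SVP in the gas phase. With the second method the calculation has a 26.3 kcal/mol barrier in electronic energy above the reactant at its lowest located minimum at ωB97X-D/def2-SVP//B3LYP-D3(BJ)/def2-SVP in the gas phase. Its other basis set gives a 25.3 kcal/mol barrier in electronic energy above the reactant at its lowest located minimum at ωB97X-D/6-311+G(d,p)//B3LYP-D3(BJ)/def2-SVP in the gas phase.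

What about the two ends of the step, the azide and the fused ring? The home level has a reaction energy in electronic energy between the separate, relaxed molecules of the two sides at B3LYP-D3(BJ)/def2-SVP in the gas phase that comes to 6.5 kcal/mol. The same order of levels continues with a reaction energy in electronic energy between the separate, relaxed molecules of the two sides at B3LYP/def2-SVP//B3LYP-D3(BJ)/def2-SVP in the gas phase that comes to 7.3 kcal/mol. Next stands a reaction energy in electronic energy between the separate, relaxed molecules of the two sides at B3LYP-D3(BJ)/def2-TZVP//B3LYP-D3(BJ)/def2-SVP in the gas phase that comes to 6.5 kcal/mol. The second method brings a reaction energy in electronic energy between the separate, relaxed molecules of the two sides at ωB97X-D/def2-SVP//B3LYP-D3(BJ)/def2-SVP in the gas phase that comes to 2.8 kcal/mol. The list closes with a reaction energy in electronic energy between the separate, relaxed molecules of the two sides at ωB97X-D/6-311+G(d,p)//B3LYP-D3(BJ)/def2-SVP in the gas phase that comes to 2.3 kcal/mol.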